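Let us begin with what the two paths share. On the board we have the terminal alkyne `COC(=O)CC[C:9]#[CH:3]` and, beside it, `C[S:2][OH:8]`, and each path starts from this one pair of molecules. In the alkyne, C3 bears a single hydrogen, C9 bears the chain of two methylene groups that runs to the ester group, and a triple bond joins C9 and C3. In the partner, S2 bears a methyl group and O8, and O8 bears H8. Whichever way the pair goes, the drawings tell us the same things: H8 leaves O8, one alkyne carbon takes H8, the other takes S2, O8 stays on S2 as their bond goes from single to double, and the triple bond becomes a double bond. Two bonds form and one breaks, in one step on each path, and the ester group stands untouched.

The fork lies in which carbon takes which atom. Let us write out one path, with sulfur at less substituted carbon: `COC(=O)CC[C:9]#[CH:3].C[S:2][OH:8]>>COC(=O)CC/[CH:9]=[CH:3]/[S@@:2](C)=[O:8]`. Here C3-S2 forms, C9-H8 forms and O8-H8 breaks. That leaves `COC(=O)CC/[CH:9]=[CH:3]/[S@@:2](C)=[O:8]`, where C3 carries S2 and its own hydrogen, and C9 carries the chain and the former H8. Now the rival, with sulfur at more substituted carbon: `COC(=O)CC[C:9]#[CH:3].C[S:2][OH:8]>>COC(=O)CC[C:9](=[CH2:3])[S@@:2](C)=[O:8]`. Here the carbons swap roles: C9-S2 forms, C3-H8 forms and O8-H8 breaks. That leaves `[CH2:3]=[C:9](CCC(=O)OC)[S@@:2](C)=[O:8]`, where C9 carries S2 and the chain, and C3 is a methylene end with two hydrogens, one of them the former H8. The two products are isomers: the same atoms, joined differently.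

A note on vocabulary for the board: by bond order is meant the Wiberg bond order in the IAO basis, by charge the IAO charge, at B3LYP-D3(BJ)/def2-SVP. What stays open? How far has the moving hydrogen come at each transition state? How high does each barrier stand? What charge sits on C3 and on C9 at each transition state? And how do the two products compare in energy?

Take sulfur at less substituted carbon to its transition state. H8 has to part from O8 and reach C9 on this path. Which of these two bonds has come further? At the transition state of the sulfur at less substituted carbon path, O8-H8 and C9-H8 are about equally far along. On the rival, H8 goes from O8 to C3. We put the same question to C3-H8 and O8-H8. At the transition state of the sulfur at more substituted carbon path, C3-H8 and O8-H8 are about equally far along.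

We turn to the heights of the two transition states, and here the level is ωB97M-V/def2-TZVP//B3LYP-D3(BJ)/def2-SVP in the gas phase, energies are told in electronic energy and a barrier is measured from the separated molecules, save where something else is named. Setting the two paths side by side, from the sulfur at more substituted carbon path to the sulfur at less substituted carbon path the barrier in electronic energy above the separated molecules at ωB97M-V/def2-TZVP//B3LYP-D3(BJ)/def2-SVP in the gas phase goes up by 2.5 kcal/mol, from 12.2 kcal/mol to 14.7 kcal/mol. On these numbers, the sulfur at more substituted carbon path is favoured over the sulfur at less substituted carbon path, of the paths computed.

What sets the two transition states apart? We begin with the overall measures, and the two paths are about the same in the mean share of their change in bond order that the three forming and breaking bonds have made, the charge on S2, the charge on O8, the charge on H8 and the synchronicity, all at the transition state. Now we go atom by atom. The carbon that takes H8 is C9 on the one path and C3 on the other, and S2 goes to the remaining carbon. With sulfur at less substituted carbon, the calculation has a charge of -0.18 e on C9 at the transition state of the sulfur at less substituted carbon path and a charge of -0.21 e on C3. The optimised structure of the rival has a charge of -0.37 e on C3 at the transition state of the sulfur at more substituted carbon path and a charge of -0.03 e on C9.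

Next we look at the two isomeric products on the right of the board. The reaction energy in electronic energy between the separate, relaxed molecules of the two sides at ωB97M-V/def2-TZVP//B3LYP-D3(BJ)/def2-SVP in the gas phase on the sulfur at more substituted carbon path, -31.4 kcal/mol, is lower than that on the sulfur at less substituted carbon path, -28.4 kcal/mol. Finally we put up the barriers from the level that gave the geometries: the barrier in electronic energy above the separated molecules at B3LYP-D3(BJ)/def2-SVP in the gas phase on the sulfur at more substituted carbon path, 5.9 kcal/mol, and that on the sulfur at less substituted carbon path, 6.8 kcal/mol, are about the same.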